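Question: what barrier does the step `[CH:3]#[N+:8][NH-:4].Fc1ccc([C:5]#[CH:7])cc1>>Fc1ccc(-[c:5]2[nH:4][n:8][cH:3][cH:7]2)cc1` have, and how far does that figure differ from one calculation on its saddle point to another?

The ring in which the bonds change belongs to the transition state: there the reacting atoms form a ring of five atoms, running C3, N8, N4, C5, C7 and back to C3. Three of these atoms come from the open chain `[CH:3]#[N+:8][NH-:4]`. C3 carries one hydrogen and is joined by a triple bond to N8. N8 bears a formal positive charge and is joined by a single bond to N4, which carries one hydrogen and a formal negative charge. The two other atoms come from the alkyne `[CH:7]#[C:5]c1ccc(F)cc1`. C7 is its terminal carbon, with one hydrogen, and C5 is its inner carbon, which bears the fluorophenyl group.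

Now read the two ends of each partner against the product `Fc1ccc(-[c:5]2[cH:7][cH:3][n:8][nH:4]2)cc1`. This pyrazole has a ring of five atoms as drawn, and its fluorophenyl group stands on C5, right beside N4. Each new bond therefore joins an end of the chain to an end of the alkyne: N4 goes to C5 and C3 goes to C7. N8 stays between N4 and C3 and carries no hydrogen in the product. The hydrogens on C3, N4 and C7 all stay where they are, so no hydrogen moves in this step. The formal charges of the chain are gone in the pyrazole as drawn. No bond of the fluorophenyl group is among those that change.

No structure was relaxed in a solvent: each number there rests on single points at the gas-phase geometries and is set against the gas phase; energies are electronic, at B3LYP-D3(BJ)/def2-SVP, the barrier counted from the complex of the two partners; 0.5 kcal/mol or less counts as about the same. For this cycloaddition the calculation finds a barrier of 11.7 kcal/mol in the gas phase. With the conductor-like model, acetonitrile raises the barrier by 0.7 kcal/mol; toluene raises it by 0.4 kcal/mol: the second counts as about the same as in the gas phase. With SMD, acetonitrile raises the barrier by 0.1 kcal/mol; toluene lowers it by 0.1 kcal/mol: both count as about the same as in the gas phase. For acetonitrile SMD leaves the barrier 0.6 kcal/mol below the conductor-like model's, the larger of the two gaps between the models. By charge is meant the IAO charge. The labelled atoms are C3, N8 and N4 of the chain and C5 and C7 of the alkyne; at them the new bonds C3-C7 and N4-C5 form, and the triple bonds C3-N8 and C7-C5 become ring bonds of the pyrazole. Signs aside, the labelled atoms bear 0.20 e less charge at the transition state than at the reactant end of the path. Of every 100 steps computed alike whose labelled atoms bear over 0.10 e less charge, signs aside, at the transition state, acetonitrile in the conductor-like model lowers the barrier in 31, leaves it about the same in 36 and raises it in 33: this step is one of the 33 with the higher barrier; in SMD acetonitrile leaves this step's barrier about the same.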